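`c1(S(=O)(=O)C)ccc(nc1)-n1c([NH:7][CH2:4]C2OCCO2)c(C#N)c(n1)C(F)(F)F.c12ccccc2C([N:6]([O:1])C1=O)=O`

H4-O1 and C4-H4 are the bonds at stake in the step as drawn, `c1(S(=O)(=O)C)ccc(nc1)-n1c([NH:7][CH2:4]C2OCCO2)c(C#N)c(n1)C(F)(F)F.c12ccccc2C([N:6]([O:1])C1=O)=O>>c1c(S(=O)(=O)C)cnc(-n2c(c(c(C(F)(F)F)n2)C#N)[NH:7][CH:4]C2OCCO2)c1.c12c(cccc2)C([N:6]([OH:1])C1=O)=O`. The drawing shows a hydrogen atom transfer to the phthalimide N-oxyl radical. In the reactants C4 bears two hydrogens, H4 among them, and O1 bears none. In the products the former H4 is bonded to O1 and C4 bears one hydrogen. So H4-O1 forms and C4-H4 breaks.

What stands on C4, the carbon that gives up H4? C4 is bonded to N7 and to a ring carbon. That ring has five members, two of them oxygen atoms. N7 bears a hydrogen of its own and is bonded to a carbon of a further ring. This other ring also has five members, two of them nitrogen atoms. It carries the cyano group, the trifluoromethyl group and, on one of its nitrogens, a pyridine ring with a methylsulfonyl group.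

And what stands on the atom that receives H4? In the phthalimide oxyl, O1 is bonded to N6 alone, and N6 is bonded to two carbonyl carbons.

How far apart are H4 and its two neighbours at the saddle point, with C4 on one side and O1 on the other? The two distances come to 1.24 Å for H4-O1 and 1.31 Å for C4-H4 at the saddle point. Beside these stand C4-H4 at 1.09 Å at the reactant end of the path and H4-O1 at 0.99 Å at the product end.

The drawn structures show N7-C4 and N6-O1 as single bonds on both sides of the arrow. Do their lengths stay put all the same? On the substrate side the computed values are N7-C4 at 1.45 Å at the path's reactant end, N7-C4 at 1.40 Å in the transition structure and N7-C4 at 1.37 Å at the path's end. On the oxyl side stand N6-O1 at 1.25 Å at the path's reactant end, N6-O1 at 1.33 Å at the transition state and N6-O1 at 1.36 Å at the path's end.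

The remaining questions concern energy. Behind the coordinates and energies stands a neural network potential, OrbMol v2. The potential was trained to match ωB97M-V/def2-TZVPD. A small network taught on like steps at the potential's target DFT level corrected the electronic energies. For what comes now, counting starts at the complex of the two partners, in gas-phase electronic energy.

How high is the barrier to this transfer of H4? For this step the computation yields an activation barrier of 28.0 kcal/mol. Only one starting conformer and arrangement of the partners was followed.

And where do the products lie on the energy scale? The step comes out with an energy of reaction of 7.5 kcal/mol from start to end of the path, with the products still together as one complex. Zero-point energy is not part of the electronic energies, and a hydrogen moves in this step. Not drawn is a hydrogen bond at the end, from the former H4 to a bridging oxygen (two bonds from C4). A hydrogen bond that is not drawn joins a hydrogen on nitrogen that stays on its atom to a ring nitrogen (four bonds from N7) at all three points.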